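`C=C/C=C/[c:6]1o[cH:2][cH:9][cH:3]1.C=C[CH:1]=[O:7]`

The ring in which the bonds change has six atoms at the transition state, whose shape is exo: C6, C3, C9 and C2 of the furan, then C1 and O7 of the aldehyde. The furan partner is `C=C/C=C/[c:6]1o[cH:2][cH:9][cH:3]1`, and the aldehyde partner is acrolein, `C=C[CH:1]=[O:7]`. A furan is a five-membered ring with one oxygen atom. In this molecule that oxygen joins C6 to C2, and C3 and C9 lie on the other side of the ring.

The groups on these atoms are few, and they are unevenly placed. C6 carries a butadienyl chain, whose double bond next to the ring is drawn trans. C2, C9 and C3 each carry one hydrogen. C1 is the aldehyde carbon and carries one hydrogen and a vinyl group, while O7 is the carbonyl oxygen and carries nothing further.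

Two bonds form in this step. C2-C1 joins the unsubstituted furan carbon to the aldehyde carbon, and C6-O7 joins the substituted furan carbon to the aldehyde oxygen. Within the furan, C2-C9 drops to a single bond, C3-C6 drops to a single bond, and C9-C3 rises to a double bond. In the aldehyde, C1-O7 drops to a single bond.

The product, `C=C/C=C/[C@@:6]12O[C@@H:2]([CH:9]=[CH:3]1)[C@H:1](C=C)[O:7]2`, is a bicycle with C6 and C2 as its bridgeheads. Three bridges link them: the furan oxygen, the C3 and C9 pair, and the O7 and C1 pair. C6 bears the butadienyl chain and is bonded to both ring oxygens. C2 keeps its hydrogen. C1, bonded to C2 and O7, bears its hydrogen and the vinyl group. The chain on C6 and the vinyl group on C1 keep their double bonds as drawn.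

36 reactions that we have computed ourselves make up a card of this reaction's class: each, as drawn, a hetero-Diels-Alder reaction of a diene with a heterodienophile, each with a path that joins its two ends; all of them are computed here along the path that takes the exo approach, and pair butadiene or a 1-substituted open-chain diene with an aliphatic aldehyde, though in this reaction the open-chain diene is a spectator and the furan ring that it carries reacts instead. Energies are electronic energies at ωB97M-V/def2-TZVP//B3LYP-D3(BJ)/def2-SVP in the gas phase; a barrier counts from the separated molecules. The card's barriers have a median of 27.4 kcal/mol; eight of ten lie between 21.1 kcal/mol and 30.8 kcal/mol. With each member left out in turn, the median of the others misses its barrier by 2.8 kcal/mol on the mean and comes within two kcal/mol for 50% of them. Left out in its turn, this reaction is given 27.5 kcal/mol. The barrier from the calculation itself is 26.6 kcal/mol. This barrier lies inside the span in which eight of ten of the card's barriers lie. At 0.9 kcal/mol too high, the estimate's miss is smaller than the card's mean error of 2.8 kcal/mol. At the saddle point, for C2-C1 eight of ten of the card's reactions have 2.00 Å to 2.19 Å, the card estimates 2.08 Å, and the calculation gives 1.79 Å; for C6-O7 eight of ten of the card's reactions have 1.87 Å to 2.05 Å, the card estimates 1.97 Å, and the calculation gives 1.99 Å. By how far its bonds have changed, this is a central transition state.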